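`CO[C:5](=[O:8])[CH-:2][N+:4]#[C:6]c1ccc(C#N)cc1`

Which bonds have to be made and broken, and between which of the atoms C2, N4, C5, C6 and O8? The step as drawn is `CO[C:5](=[O:8])[CH-:2][N+:4]#[C:6]c1ccc(C#N)cc1>>CO[c:5]1[o:8][c:6](-c2ccc(C#N)cc2)[n:4][cH:2]1`.

The step drawn here, read from left to right, is a ring closure of a C-acyl nitrile ylide to an oxazole.

How many bonds form and break? One bond forms, C6-O8, and none breaks. The other drawn changes are changes of order between atoms that stay bonded to each other.

What is the reactant? Its chain runs from the ester group through C2 and N4 to C6. C5 is the carbonyl carbon of a methyl ester: it carries O8 by a double bond and a methoxy group by a single bond, and it is bonded to C2. C2 holds one hydrogen and the formal negative charge. N4 holds the formal positive charge and is triple-bonded to C6. C6 carries a phenyl ring with a cyano group in the para position.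

What is the product? It is a neutral molecule with no formal charges, and it holds a five-membered ring. That ring runs from C5 through O8, C6, N4 and C2 and back to C5.

How do the drawn bond orders differ between the two ends? In a Kekulé drawing of the product, C5-O8 drops to a single bond and C2-C5 rises to a double bond. C6-N4, triple in the reactant, is drawn double in the ring.

What do C2 and N4 become? C2 is a ring carbon with one hydrogen, and N4 is a ring nitrogen bonded to C2 and C6 alone.

Barriers are heights above the reactant at its lowest located minimum; barriers are told in electronic energy, at B3LYP-D3(BJ)/def2-SVP; no structure was relaxed in a solvent model: each such model acts on the gas-phase geometries as they are.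

In the gas phase this step's barrier is 5.7 kcal/mol; in a conductor-like polarizable continuum model of toluene it is 6.5 kcal/mol, a shift of +0.8 kcal/mol with the change of medium.

Taking the 38 counted steps of the class together, a median shift of +0.6 kcal/mol is found, and a span of +0.3 kcal/mol to +0.9 kcal/mol for eight of ten; this step, itself counted, lies within that span.

For a further step that belongs to this class, its barrier in the gas phase plus 0.6 kcal/mol stands for the one in the conductor-like model of toluene, in most cases within 0.3 kcal/mol, the span's greatest distance from the median; the margin takes up the spread of the shift: how near a continuum model comes to a real solvent is another matter.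

Worked through for this step, 5.7 kcal/mol plus 0.6 kcal/mol equals 6.3 kcal/mol; computed in the conductor-like model of toluene, the barrier is 6.5 kcal/mol; the gap, 0.2 kcal/mol, lies inside the margin; with nothing added the gap would be 0.8 kcal/mol.

How often such an estimate holds was counted on some computed cases of the class; for further cases it may hold less often.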